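The diazo compound in `COC(=O)[CH:9]=[N+:2]=[N-:1].CCS[CH:6]=[CH2:7]>>CCS[C@@H:6]1[C@H:9](C(=O)OC)[N:2]=[N:1][CH2:7]1` carries a methyl ester group and a hydrogen on C9, and C9 is bonded to N2, which is bonded to the terminal N1. The other molecule has an ethylthio group and a hydrogen on C6, and its C7 is a methylene end. The step drawn here, read from left to right, is a 1,3-dipolar cycloaddition of a diazo compound to an alkene. C9-C6 and N1-C7 are the new bonds. They join C6, C7, N1, N2 and C9 in a five-membered ring. C6-C7 drops to a single bond, and C9-N2 drops to a single bond as well.

From these structures the ethylthio group would be expected to donate electron density into the alkene. The forecaster reasoned that the ester group should make the diazo compound electron-poor, and that the orbital gap should be small. The forecaster judged that the barrier should sit below that of an unactivated pairing of a diazo compound and an alkene. For the reaction energy, the forecaster reasoned that two new sigma bonds and a nitrogen-nitrogen double bond should replace a carbon-carbon pi bond and the dipolar diazo bonding. The forecaster expected a strongly exothermic step, and it expected the lost conjugation of the diazo group with the ester to temper the gain.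

The setting, unless another is named: electronic energy, ωB97M-V/def2-TZVP//B3LYP-D3(BJ)/def2-SVP, the gas phase, with a barrier measured from the separated molecules. The climb to the saddle point comes to a barrier of 20.1 kcal/mol at ωB97M-V/def2-TZVP//B3LYP-D3(BJ)/def2-SVP in the gas phase, in electronic energy, above the separated molecules. The blind forecast of 15.0 kcal/mol for the barrier in electronic energy above the separated molecules at ωB97M-V/def2-TZVP//B3LYP-D3(BJ)/def2-SVP in the gas phase was 5.1 kcal/mol too low.

Zero-point energy leads to a barrier of 21.5 kcal/mol at ωB97M-V/def2-TZVP//B3LYP-D3(BJ)/def2-SVP in the gas phase, in electronic energy with zero-point energy, above the separated molecules. The enthalpy scale shows a barrier of 20.8 kcal/mol at ωB97M-V/def2-TZVP//B3LYP-D3(BJ)/def2-SVP in the gas phase, in enthalpy, above the separated molecules. The free energy of activation is the difference in Gibbs free energy between the saddle point and the separated reactants, the quantity that enters the rate constant of transition state theory. The harmonic treatment yields a barrier of 34.9 kcal/mol at ωB97M-V/def2-TZVP//B3LYP-D3(BJ)/def2-SVP in the gas phase, in free energy (harmonic, 1 atm), above the separated molecules. Treating the low modes after Grimme leads to a barrier of 35.6 kcal/mol at ωB97M-V/def2-TZVP//B3LYP-D3(BJ)/def2-SVP in the gas phase, in free energy (low modes after Grimme, 1 atm), above the separated molecules. A change of standard state leaves a barrier of 33.0 kcal/mol at ωB97M-V/def2-TZVP//B3LYP-D3(BJ)/def2-SVP in the gas phase, in free energy (harmonic, 1 M), above the separated molecules. With the low modes after Grimme, that standard state carries a barrier of 33.7 kcal/mol at ωB97M-V/def2-TZVP//B3LYP-D3(BJ)/def2-SVP in the gas phase, in free energy (low modes after Grimme, 1 M), above the separated molecules.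

Next comes the level of theory. On the geometries optimised at B3LYP-D3(BJ)/def2-SVP, the saddle point's and those of the minima on both sides, the barrier in electronic energy above the separated molecules in the gas phase comes to 14.5 kcal/mol at B3LYP-D3(BJ)/def2-SVP, 18.7 kcal/mol at B3LYP-D3(BJ)/def2-TZVP, 14.0 kcal/mol at PBE0-D3(BJ)/def2-SVP, 18.8 kcal/mol at ωB97X-D/def2-SVP and 20.1 kcal/mol at ωB97M-V/def2-TZVP. With the basis set as the variable, in electronic energy in the gas phase, the change from B3LYP-D3(BJ)/def2-SVP to B3LYP-D3(BJ)/def2-TZVP//B3LYP-D3(BJ)/def2-SVP raises the barrier, counted from the separated molecules, by 4.2 kcal/mol. For another functional on the original basis set, in electronic energy in the gas phase, the change from B3LYP-D3(BJ)/def2-SVP to PBE0-D3(BJ)/def2-SVP//B3LYP-D3(BJ)/def2-SVP moves the barrier, counted from the separated molecules, by 0.5 kcal/mol: the two values count as about the same. For a further functional on that basis set, in electronic energy in the gas phase, the change from B3LYP-D3(BJ)/def2-SVP to ωB97X-D/def2-SVP//B3LYP-D3(BJ)/def2-SVP raises the barrier, counted from the separated molecules, by 4.3 kcal/mol.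

The step ends at the ring product `CCS[C@H]1CN=N[C@H]1C(=O)OC`. The path has a reaction energy of -25.6 kcal/mol at ωB97M-V/def2-TZVP//B3LYP-D3(BJ)/def2-SVP in the gas phase, in electronic energy, between the minima at the two ends of the path. It also has a reaction energy of -17.5 kcal/mol at B3LYP-D3(BJ)/def2-SVP in the gas phase, in electronic energy, between the minima at the two ends of the path. The step has a reaction energy of -31.2 kcal/mol at ωB97M-V/def2-TZVP//B3LYP-D3(BJ)/def2-SVP in the gas phase, in electronic energy, between the separate, relaxed molecules of the two sides. The blind forecast of -31.0 kcal/mol for the reaction energy in electronic energy between the separate, relaxed molecules of the two sides at ωB97M-V/def2-TZVP//B3LYP-D3(BJ)/def2-SVP in the gas phase was 0.2 kcal/mol too high, which counts as a hit.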